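`C[N:7]([SiH3:8])[C:2](OCc1ccccc1)=[O:6]`

We start with the left-hand structure. N7 carries three groups: a methyl group, the silyl group with Si8, and the carbonyl carbon C2. C2 in turn carries O6, drawn as a double bond, and a benzyloxy group. So the silyl group sits on one atom next to C2, and O6 is the other atom next to C2 that concerns us. We draw the whole step on the board: `C[N:7]([SiH3:8])[C:2](OCc1ccccc1)=[O:6]>>C/[N:7]=[C:2](\OCc1ccccc1)[O:6][SiH3:8]`.

On the right-hand side, Si8 stands on O6. N7 still carries its methyl group, and the benzyloxy group stays on C2. Reading across, Si8-O6 forms and Si8-N7 breaks. N7-C2 rises to a double bond, and C2-O6 drops to a single bond.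

As drawn, from left to right, this step is a 1,3-shift of a silyl group from nitrogen to oxygen.

The saddle point and the minima on both sides are optimised at B3LYP-D3(BJ)/def2-SVP, in the gas phase. Each of the other levels on our board is a single point on those structures. How high is this saddle point above the reactant? And how far does that number differ from one level to the next? We need one convention before any energy: barriers are counted from the reactant at its lowest located minimum; unless something else is named they are given in electronic energy, in the gas phase, at B3LYP-D3(BJ)/def2-SVP.

Let us take the shifts one level at a time, beginning with the level that carries the same name, B-three-style, as the geometry's own. Set against B3LYP-D3(BJ)/def2-SVP, B3LYP/6-31G(d)//B3LYP-D3(BJ)/def2-SVP lowers the barrier, counted from the reactant at its lowest located minimum, by 2.5 kcal/mol, both in electronic energy in the gas phase. The next name on the board brings a different result: set against B3LYP-D3(BJ)/def2-SVP, PBE0-D3(BJ)/def2-TZVP//B3LYP-D3(BJ)/def2-SVP lowers the barrier, counted from the reactant at its lowest located minimum, by 3.2 kcal/mol, both in electronic energy in the gas phase. We finish the shifts with the remaining level, where set against B3LYP-D3(BJ)/def2-SVP, ωB97X-D/def2-TZVP//B3LYP-D3(BJ)/def2-SVP lowers the barrier, counted from the reactant at its lowest located minimum, by 1.4 kcal/mol, both in electronic energy in the gas phase.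

What, then, are the barriers themselves, taken in that same order after the geometry's own level? On these structures, the barrier in electronic energy above the reactant at its lowest located minimum in the gas phase, always with the saddle point and the minima on both sides as optimised at B3LYP-D3(BJ)/def2-SVP, comes to 20.3 kcal/mol at B3LYP-D3(BJ)/def2-SVP, 17.9 kcal/mol at B3LYP/6-31G(d), 17.1 kcal/mol at PBE0-D3(BJ)/def2-TZVP and 19.0 kcal/mol at ωB97X-D/def2-TZVP.

Now the two ends of the step. How far apart do the left-hand and right-hand structures lie? We begin at the geometry's own level with a 13.8 kcal/mol reaction energy in electronic energy between the separate, relaxed molecules of the two sides at B3LYP-D3(BJ)/def2-SVP in the gas phase. Next on the board comes a 12.1 kcal/mol reaction energy in electronic energy between the separate, relaxed molecules of the two sides at B3LYP/6-31G(d)//B3LYP-D3(BJ)/def2-SVP in the gas phase. Then we write down a 12.7 kcal/mol reaction energy in electronic energy between the separate, relaxed molecules of the two sides at PBE0-D3(BJ)/def2-TZVP//B3LYP-D3(BJ)/def2-SVP in the gas phase, and beside it a 13.1 kcal/mol reaction energy in electronic energy between the separate, relaxed molecules of the two sides at ωB97X-D/def2-TZVP//B3LYP-D3(BJ)/def2-SVP in the gas phase.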